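Five atoms make up the ring in which the bonds change, and the reaction as drawn labels them: `[CH2:6]=[N+:1]=[N-:9].c1ccc(N=[C:4]=[S:3])cc1>>c1ccc(/N=[C:4]2/[CH2:6][N:1]=[N:9][S:3]2)cc1`. The step drawn here, read from left to right, is a 1,3-dipolar cycloaddition of a diazo compound to an isothiocyanate. In the diazo partner, C6 carries two hydrogens and is doubly bonded to N1, which is doubly bonded to the terminal N9; the drawing puts a positive formal charge on N1 and a negative one on N9. In the other partner, C4 is doubly bonded to S3 and to the nitrogen that bears the phenyl ring. Two bonds form: C6-C4 closes one side of the ring and N9-S3 closes the other. C6-N1 drops to a single bond, and C4-S3 drops to a single bond. The phenyl-bearing nitrogen stays outside the ring.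

How high is the barrier of this saddle point? What value does it take in another kind of energy, at another level of theory, or in a continuum medium? Unless the sentence names something else, read every energy as electronic energy at ωB97M-V/def2-TZVP on geometries from B3LYP-D3(BJ)/def2-SVP in the gas phase and every barrier as measured from the separated molecules. The calculation gives the step a barrier of 14.6 kcal/mol in electronic energy above the separated molecules at ωB97M-V/def2-TZVP//B3LYP-D3(BJ)/def2-SVP in the gas phase.

The kinds of energy come next, one at a time. With zero-point energy, the step shows a barrier of 16.0 kcal/mol in electronic energy with zero-point energy above the separated molecules at ωB97M-V/def2-TZVP//B3LYP-D3(BJ)/def2-SVP in the gas phase. Enthalpy brings a barrier of 15.3 kcal/mol in enthalpy above the separated molecules at ωB97M-V/def2-TZVP//B3LYP-D3(BJ)/def2-SVP in the gas phase. Free energy appears in four forms, and the harmonic form gives a barrier of 27.4 kcal/mol in free energy (harmonic, 1 atm) above the separated molecules at ωB97M-V/def2-TZVP//B3LYP-D3(BJ)/def2-SVP in the gas phase. A change of standard state brings a barrier of 25.5 kcal/mol in free energy (harmonic, 1 M) above the separated molecules at ωB97M-V/def2-TZVP//B3LYP-D3(BJ)/def2-SVP in the gas phase. The treatment of low modes after Grimme gives each vibration an entropy between that of a harmonic oscillator and that of a free rotor, the closer to the rotor the softer the vibration, while zero-point energy and enthalpy stay harmonic. With this treatment, the saddle point carries a barrier of 27.8 kcal/mol in free energy (low modes after Grimme, 1 atm) above the separated molecules at ωB97M-V/def2-TZVP//B3LYP-D3(BJ)/def2-SVP in the gas phase. The final form of the free energy is a barrier of 25.9 kcal/mol in free energy (low modes after Grimme, 1 M) above the separated molecules at ωB97M-V/def2-TZVP//B3LYP-D3(BJ)/def2-SVP in the gas phase.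

What happens when the geometries stay and the level of theory changes? The barrier in electronic energy above the separated molecules in the gas phase, always with the saddle point and the minima on both sides as optimised at B3LYP-D3(BJ)/def2-SVP, comes to 13.4 kcal/mol at B3LYP-D3(BJ)/def2-SVP, 10.9 kcal/mol at B3LYP-D3(BJ)/6-31G(d), 12.0 kcal/mol at PBE0-D3(BJ)/def2-SVP, 15.5 kcal/mol at ωB97X-D/6-311+G(d,p) and 14.6 kcal/mol at ωB97M-V/def2-TZVP. Set against the level that supplied the geometries, from B3LYP-D3(BJ)/def2-SVP to B3LYP-D3(BJ)/6-31G(d)//B3LYP-D3(BJ)/def2-SVP the barrier, counted from the separated molecules, falls by 2.5 kcal/mol; both barriers are in electronic energy in the gas phase. In the same comparison, from B3LYP-D3(BJ)/def2-SVP to PBE0-D3(BJ)/def2-SVP//B3LYP-D3(BJ)/def2-SVP the barrier, counted from the separated molecules, falls by 1.4 kcal/mol; both barriers are in electronic energy in the gas phase. A third comparison completes the set: from B3LYP-D3(BJ)/def2-SVP to ωB97X-D/6-311+G(d,p)//B3LYP-D3(BJ)/def2-SVP the barrier, counted from the separated molecules, rises by 2.1 kcal/mol; both barriers are in electronic energy in the gas phase.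

Two continuum media remain, each with two models. For the first medium, going from the gas phase to a conductor-like polarizable continuum model of toluene at B3LYP-D3(BJ)/def2-SVP, in electronic energy, lowers the barrier, counted from the separated molecules, by 1.2 kcal/mol, and going from the gas phase to the SMD (solvation model based on density) continuum model of toluene at B3LYP-D3(BJ)/def2-SVP, in electronic energy, lowers the barrier, counted from the separated molecules, by 1.3 kcal/mol. For the second medium, going from the gas phase to a conductor-like polarizable continuum model of acetonitrile at B3LYP-D3(BJ)/def2-SVP, in electronic energy, lowers the barrier, counted from the separated molecules, by 2.3 kcal/mol, and going from the gas phase to the SMD (solvation model based on density) continuum model of acetonitrile at B3LYP-D3(BJ)/def2-SVP, in electronic energy, lowers the barrier, counted from the separated molecules, by 3.0 kcal/mol.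

The path ends at `c1ccc(/N=[C:4]2/[CH2:6][N:1]=[N:9][S:3]2)cc1`, a five-membered ring of C6, N1, N9, S3 and C4 with the phenyl-bearing nitrogen attached to C4. The step has a reaction energy of -13.4 kcal/mol in electronic energy between the minima at the two ends of the path at ωB97M-V/def2-TZVP//B3LYP-D3(BJ)/def2-SVP in the gas phase. The same path shows a reaction energy of -5.7 kcal/mol in electronic energy between the minima at the two ends of the path at B3LYP-D3(BJ)/def2-SVP in the gas phase.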